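`CS[c:5]1o[cH:6][cH:4][cH:8]1.O=C[CH:7]=[CH2:2]`

Start with the ring of six reacting atoms at the saddle point, and walk round it with me: C5, C8, C4, C6, C7, C2, and back to C5. Four of these atoms come from the furan `CS[c:5]1o[cH:6][cH:4][cH:8]1`, which carries a methylthio group on C5. The other two belong to `O=C[CH:7]=[CH2:2]`, where C7 bears the aldehyde group and C2 is the methylene end.

What has to happen to reach `CS[C@:5]12O[C@H:6]([CH:4]=[CH:8]1)[C@@H:7](C=O)[CH2:2]2`? Two bonds form: C5-C2 forms, and C6-C7 forms. Inside the furan, C5-C8 drops to a single bond and C4-C6 drops to a single bond, while C8-C4 rises to a double bond. In the other molecule, C2-C7 drops to a single bond. The ring oxygen stays where it was and now bridges C5 and C6 in the bicyclic product. The saddle point is exo, and the aldehyde partner is s-cis.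

The saddle point and the minima on both sides were optimised at B3LYP-D3(BJ)/def2-SVP in the gas phase; every other level is a single point on those geometries. How high is the barrier, and how does the number differ when you change the level? A word on conventions before any energy: what follows is electronic energy at B3LYP-D3(BJ)/def2-SVP in the gas phase wherever nothing else is named, with each barrier counted from the separated molecules.

For the geometry's own level you get a barrier in electronic energy above the separated molecules at B3LYP-D3(BJ)/def2-SVP in the gas phase that comes to 14.4 kcal/mol. Keep the name of the method and exchange the basis set, and you find a barrier in electronic energy above the separated molecules at B3LYP-D3(BJ)/6-31G(d)//B3LYP-D3(BJ)/def2-SVP in the gas phase that comes to 14.5 kcal/mol. Next comes a barrier in electronic energy above the separated molecules at M06-2X/def2-TZVP//B3LYP-D3(BJ)/def2-SVP in the gas phase that comes to 18.9 kcal/mol. The fourth level yields a barrier in electronic energy above the separated molecules at ωB97M-V/def2-TZVP//B3LYP-D3(BJ)/def2-SVP in the gas phase that comes to 19.0 kcal/mol.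

What about the energy of the reaction itself? The geometry's own level gives a reaction energy of -9.0 kcal/mol in electronic energy between the separate, relaxed molecules of the two sides at B3LYP-D3(BJ)/def2-SVP in the gas phase. With the other basis set there is a reaction energy of -10.6 kcal/mol in electronic energy between the separate, relaxed molecules of the two sides at B3LYP-D3(BJ)/6-31G(d)//B3LYP-D3(BJ)/def2-SVP in the gas phase. Then you meet a reaction energy of -10.3 kcal/mol in electronic energy between the separate, relaxed molecules of the two sides at M06-2X/def2-TZVP//B3LYP-D3(BJ)/def2-SVP in the gas phase, and finally a reaction energy of -13.8 kcal/mol in electronic energy between the separate, relaxed molecules of the two sides at ωB97M-V/def2-TZVP//B3LYP-D3(BJ)/def2-SVP in the gas phase.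

Now the shifts of the barrier, in the same order of levels. Going from B3LYP-D3(BJ)/def2-SVP to B3LYP-D3(BJ)/6-31G(d)//B3LYP-D3(BJ)/def2-SVP, in electronic energy in the gas phase, moves the barrier, counted from the separated molecules, by 0.1 kcal/mol, which counts as about the same. Going from B3LYP-D3(BJ)/def2-SVP to M06-2X/def2-TZVP//B3LYP-D3(BJ)/def2-SVP, in electronic energy in the gas phase, raises the barrier, counted from the separated molecules, by 4.5 kcal/mol. Going from B3LYP-D3(BJ)/def2-SVP to ωB97M-V/def2-TZVP//B3LYP-D3(BJ)/def2-SVP, in electronic energy in the gas phase, raises the barrier, counted from the separated molecules, by 4.5 kcal/mol.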